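Notes on this step, for later use. What the forecaster could see: the structures, the bonds that change, the level, the medium and the question. What it could not see: any number of the calculation.

The step as drawn: `CC(C)/[CH:8]=[S+:1]/[O-:3].Fc1ccccc1[CH:5]=[CH2:2]>>CC(C)[C@@H:8]1[S:1][O:3][C@@H:5](c2ccccc2F)[CH2:2]1`.

The step drawn here, read from left to right, is a 1,3-dipolar cycloaddition of a sulfine (a thiocarbonyl oxide) to an alkene.

Partner A is `CC(C)/[CH:8]=[S+:1]/[O-:3]`, which bears S1, O3 and C8, and partner B is `[CH2:2]=[CH:5]c1ccccc1F`, which bears C2 and C5.

Reading the drawing first. In partner A, C8 carries the isopropyl group and one hydrogen, and it is drawn double-bonded to S1. S1 carries O3, with the formal plus on S1 and the formal minus on O3. In partner B, C5 bears the fluorophenyl ring, with the fluorine on the ring position next to the attachment point, and C2 is the methylene end of the double bond. Two bonds form: C8-C2 and O3-C5. C8-S1 drops to a single bond, and so does C2-C5. The product has no formal charges. Its ring has five atoms, running C8, S1, O3, C5, C2 and back to C8. So the isopropyl group ends up on the ring carbon next to sulfur, and the fluorophenyl ring ends up on the ring carbon next to oxygen.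

From these drawings the forecaster reasoned that C8 and C2 would be the better orbital match. It expected C8-C2 to run ahead of O3-C5 for that reason. The forecaster expected the oxygen to stay farther out from C5, since the aryl ring should stabilise the positive charge building there. It guessed a distance for each forming bond, with C8-C2 the shorter of the two. The forecaster concluded that the transition state would be early, with one bond partly made and the other only starting. The forecaster judged the sulfine a mild dipole and the styrene a mildly activated alkene, and it guessed a barrier from that.

Now the calculation. The path has a single stage. At the transition state the reacting atoms form a ring of five atoms, and the arrangement is exo.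

Geometry comes first. The optimised structure has a C8-C2 distance of 2.09 Å at the transition state. The forecast of 2.20 Å for C8-C2 came out 0.11 Å too long, which counts as a hit. On the oxygen side of the ring, the saddle point has an O3-C5 distance of 2.38 Å. The forecast of 2.55 Å for O3-C5 came out 0.17 Å too long. For scale, the finished ring has a C8-C2 distance of 1.54 Å at the product end of the path and an O3-C5 distance of 1.43 Å.

Then the electrons. By bond order is meant the Wiberg bond order in the IAO basis, by charge the IAO charge, at B3LYP-D3(BJ)/def2-SVP. At the saddle point the two new contacts carry C8-C2 with a bond order of 0.46 at the transition state and O3-C5 with a bond order of 0.23. Three bonds of the partners stand beside them: C8-S1 with a bond order of 1.26, C2-C5 with a bond order of 1.47 and S1-O3 with a bond order of 1.17.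

How far have the new bonds come? C8-C2 has covered 45% of the way to its product bond order, and O3-C5 has covered 24% of the way to its product bond order. The two forming bonds have made 35% of their change in bond order on average. The blind forecast that the transition state would be early holds: the transition state is early.

Next, the charge passing between the two molecules. Partner A has taken up 0.09 e of charge at the transition state, and partner B has given up 0.09 e of charge at the transition state. On the orbital side, the gap from the HOMO of partner B to the LUMO of partner A at B3LYP-D3(BJ)/def2-SVP, 4.5 eV, is smaller than the gap from the HOMO of partner A to the LUMO of partner B at B3LYP-D3(BJ)/def2-SVP, 5.4 eV.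

The energies remain. Energies are given in free energy (low modes after Grimme, 1 M) at ωB97M-V/def2-TZVP//B3LYP-D3(BJ)/def2-SVP in the gas phase, unless something else is named, and a barrier is counted from the complex of the two partners. The step as a whole has a reaction energy in free energy (low modes after Grimme, 1 M) between the minima at the two ends of the path at ωB97M-V/def2-TZVP//B3LYP-D3(BJ)/def2-SVP in the gas phase that comes to -21.5 kcal/mol. The path to the saddle point has a barrier in free energy (low modes after Grimme, 1 M) above the complex of the two partners at ωB97M-V/def2-TZVP//B3LYP-D3(BJ)/def2-SVP in the gas phase that comes to 25.7 kcal/mol. The blind forecast of 20.0 kcal/mol for the barrier in free energy (low modes after Grimme, 1 M) above the complex of the two partners at ωB97M-V/def2-TZVP//B3LYP-D3(BJ)/def2-SVP in the gas phase came out 5.7 kcal/mol too low.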